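I look at the reaction as drawn: `C1CC12[CH:4]=[CH:9][CH:5]=[CH:3]2.CCOC(=O)[C:2]#[CH:8]>>CCOC(=O)[C:2]1=[CH:8][C@@H:4]2C3(CC3)[C@H:3]1[CH:5]=[CH:9]2`. I start with what sits where. C3 and C4 stand at the ends of the two double bonds of a five-membered ring. Both are bonded to one spiro carbon. That carbon is also part of a cyclopropane ring. On the other partner, C2 carries the ethyl ester group and C8 carries a hydrogen. Two bonds form: C4-C8 and C3-C2. C4-C9 and C5-C3 drop to single bonds. C9-C5 rises to a double bond. The triple bond C8-C2 becomes a double bond. The reacting atoms form a ring of six at the transition state. That settles the bookkeeping.

As drawn, from left to right, this step is a Diels-Alder reaction with an alkyne as the dienophile.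

Turning an acyl group about its bond to the alkyne carbon can give more than one saddle point, and only one of them is given here, so its barrier is not shown to be the lowest; in a check of twelve reactions of ester and ketone alkynes (b3lyp-d3bj with def2-svp, three starts each, one group turned) two or three were found, the next about as high as the lowest on ten.

Before any number, I ask what a forecaster made of these structures. The forecaster reasoned that the five-membered ring would hold the diene ready, with no conformational price to pay. It reasoned that the ester group should lower the empty orbital of the alkyne and ease its pairing with the diene. The forecaster argued that bending the linear alkyne carbons should add to the barrier. The forecaster judged the cyclopropane ring too remote to count for much, but was mistaken to call it remote: its spiro carbon is bonded directly to both C3 and C4. For the far end of the step, the forecaster reasoned that two pi bonds would be traded for two sigma bonds. It concluded that the step should run downhill.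

Now I need numbers, and I fix the terms first: here the level is ωB97M-V/def2-TZVP//B3LYP-D3(BJ)/def2-SVP in the gas phase, energies are told in electronic energy and a barrier is measured from the separated molecules, save where something else is named. How high is the saddle point? The calculation gives a 17.8 kcal/mol barrier above the separated molecules, in electronic energy at ωB97M-V/def2-TZVP//B3LYP-D3(BJ)/def2-SVP in the gas phase. The blind forecast of 15.0 kcal/mol for the barrier in electronic energy above the separated molecules at ωB97M-V/def2-TZVP//B3LYP-D3(BJ)/def2-SVP in the gas phase turned out 2.8 kcal/mol too low.

Next I ask where the count starts. The two partners can also form a complex, and that gives a second starting point. From there I get a 23.2 kcal/mol barrier above the complex of the two partners, in electronic energy at ωB97M-V/def2-TZVP//B3LYP-D3(BJ)/def2-SVP in the gas phase. Counted from the complex of the two partners the barrier in electronic energy at B3LYP-D3(BJ)/def2-SVP in the gas phase is 7.6 kcal/mol higher than counted from the separated molecules. One caution: in a basis of this size each partner borrows the other's basis functions once the two are close, which lowers the complex and the transition state by a few kcal/mol against the separated molecules (basis-set superposition).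

I move on to the method. I hold the structures still and change only the energy calculation on top of them. Keeping the structures of the saddle point and of the minima on both sides as B3LYP-D3(BJ)/def2-SVP gave them, the barrier in electronic energy above the separated molecules in the gas phase is 11.0 kcal/mol at B3LYP-D3(BJ)/def2-SVP, 18.4 kcal/mol at M06-2X/def2-TZVP, 15.3 kcal/mol at ωB97X-D/def2-SVP, 18.7 kcal/mol at ωB97X-D/def2-TZVP and 17.8 kcal/mol at ωB97M-V/def2-TZVP. I take the shifts one at a time. Going from B3LYP-D3(BJ)/def2-SVP to ωB97X-D/def2-SVP//B3LYP-D3(BJ)/def2-SVP, in electronic energy in the gas phase, raises the barrier, counted from the separated molecules, by 4.3 kcal/mol. Next, going from B3LYP-D3(BJ)/def2-SVP to ωB97X-D/def2-TZVP//B3LYP-D3(BJ)/def2-SVP, in electronic energy in the gas phase, raises the barrier, counted from the separated molecules, by 7.7 kcal/mol. Then, going from B3LYP-D3(BJ)/def2-SVP to M06-2X/def2-TZVP//B3LYP-D3(BJ)/def2-SVP, in electronic energy in the gas phase, raises the barrier, counted from the separated molecules, by 7.4 kcal/mol.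

The surrounding medium comes last. I go through the four continuum models in turn. The barrier, counted from the separated molecules, moves by 0.5 kcal/mol on the way from the gas phase into a conductor-like polarizable continuum model of acetonitrile, at B3LYP-D3(BJ)/def2-SVP, in electronic energy: the two values count as about the same. Next, the barrier, counted from the separated molecules, moves by 1.0 kcal/mol on the way from the gas phase into the SMD (solvation model based on density) continuum model of acetonitrile, at B3LYP-D3(BJ)/def2-SVP, in electronic energy: the two values count as about the same. Then, the barrier, counted from the separated molecules, moves by 0.4 kcal/mol on the way from the gas phase into a conductor-like polarizable continuum model of toluene, at B3LYP-D3(BJ)/def2-SVP, in electronic energy: the two values count as about the same. Finally, the barrier, counted from the separated molecules, moves by 1.0 kcal/mol on the way from the gas phase into the SMD (solvation model based on density) continuum model of toluene, at B3LYP-D3(BJ)/def2-SVP, in electronic energy: the two values count as about the same.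

Where does the step lead? The two sides differ by a reaction energy that comes to -38.6 kcal/mol between the separate, relaxed molecules of the two sides, in electronic energy at ωB97M-V/def2-TZVP//B3LYP-D3(BJ)/def2-SVP in the gas phase. The blind forecast of -36.0 kcal/mol for the reaction energy in electronic energy between the separate, relaxed molecules of the two sides at ωB97M-V/def2-TZVP//B3LYP-D3(BJ)/def2-SVP in the gas phase turned out 2.6 kcal/mol too high. The path itself shows a reaction energy that comes to -33.2 kcal/mol between the minima at the two ends of the path, in electronic energy at ωB97M-V/def2-TZVP//B3LYP-D3(BJ)/def2-SVP in the gas phase. I also note a reaction energy that comes to -30.8 kcal/mol between the minima at the two ends of the path, in electronic energy at B3LYP-D3(BJ)/def2-SVP in the gas phase.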